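Both channels share one reactant, `[N:9]#[C:7][C:1](=O)[CH:2]=[O:6]`. It has a cyano group and a formyl group on the same carbonyl carbon, and in both channels the formyl hydrogen H2 leaves C2. With labels for channel 2 the reactant reads `O=[C:1]([C:7]#[N:9])[CH:2]=[O:6]`.

Where does H2 go, and what else changes? In channel 2, written `O=[C:1]([C:7]#[N:9])[CH:2]=[O:6]>>O=[C:1]=[C:7]=[NH:9].[O+:6]#[C-:2]`, the N9-H2 bond forms at the nitrogen of the cyano group, C2-H2 breaks and C2-C1 breaks. The product side holds `N=C=C=O` and `[C-]#[O+]`, optimised in one structure. In channel 1, written `N#CC(=O)[CH:2]=[O:6]>>N#CC([O-])=[C+:2][OH:6]`, H2 is handed to the neighbouring oxygen: O6-H2 forms and C2-H2 breaks, and the carbon skeleton stays as drawn. Its product is the single molecule `N#CC([O-])=[C+:2][OH:6]`, drawn with a positive formal charge on C2 and a negative one on the oxygen of the carbon next door.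

What shape do the reacting atoms take at each saddle point? In channel 2 they form a ring of five atoms, H2, C2, C1, C7 and N9. In channel 1 they form a ring of three atoms, C2, H2 and O6.

How far have the bonds changed at each saddle point? A word on terms: by bond order is meant the Wiberg bond order in the IAO basis, by charge the IAO charge, at B3LYP-D3(BJ)/def2-SVP on the data set's geometries. For the five-membered ring, on average the three forming and breaking bonds stand at 59% of their change in bond order at the transition state of channel 2. On the two bonds to the hydrogen: N9-H2 and C2-H2 are about equally far along at the transition state of channel 2. For the three-membered ring, on average the two forming and breaking bonds stand at 40% of their change in bond order at the transition state of channel 1. On the position of both saddle points, the transition state is central in both channels.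

Do the bonds of each channel change evenly with one another? On that measure, the synchronicity at the transition state of channel 1, 0.86, is smaller than that at the transition state of channel 2, 0.97.

How is charge spread over the reacting atoms? The saddle point of the five-membered ring shows a charge of 0.19 e on H2 at the transition state of channel 2, a charge of 0.20 e on C2 and a charge of -0.26 e on N9. The carbonyl carbon that gives up its bond to C2 carries a charge of 0.30 e on C1. The three-membered ring shows a charge of 0.40 e on H2 at the transition state of channel 1, a charge of 0.02 e on C2 and a charge of -0.37 e on O6.

Now the energies need a convention: unless something else is named, an energy here is an electronic energy at ωB97X-D3/def2-TZVP in the gas phase, and a barrier is counted from the reactant as the data set optimised it. The energies at ωB97X-D3/def2-TZVP are those of the data set of Grambow, Pattanaik and Green; the set checked for each saddle point that the motion of the imaginary mode fits the bonds that change and reports no path followed down from any of them; bond orders, charges and any energy named at B3LYP-D3(BJ)/def2-SVP are ours, on the data set's geometries.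

Where do the two product sides lie? By the computed values, the reaction energy in electronic energy at ωB97X-D3/def2-TZVP in the gas phase (between the two sides as the data set optimised them) on channel 1, 48.1 kcal/mol, is higher than that on channel 2, 37.4 kcal/mol.

How high is each barrier? In the calculation, from channel 1 to channel 2 the barrier in electronic energy at ωB97X-D3/def2-TZVP in the gas phase (above the reactant as the data set optimised it) goes down by 39.3 kcal/mol, from 86.5 kcal/mol to 47.2 kcal/mol.

What can be said of the outcome? No winner is named among these channels: the data set holds further channels from this reactant that are not told here.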